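The reactant `C[C@:6]1([CH:2]=O)[CH:9]=[CH:3][CH:4]=[C:7]1c1ccccc1Cl` is built on a five-membered cyclopentadiene ring. C6 is its saturated ring carbon and bears two groups: a methyl group and a formyl group, whose carbon is C2. The two ring neighbours of C6 differ. C9 carries a hydrogen, and C7 carries an ortho-chlorophenyl group. The remaining ring atoms, C3 and C4, each carry a hydrogen, and the ring double bonds are C9-C3 and C4-C7.

The formyl group can move from C6 to either neighbour. Both paths break C2-C6, and they part at the carbon that receives C2. The first path is the shift away from the group, the group in this name being the aryl group: `C[C@:6]1([CH:2]=O)[CH:9]=[CH:3][CH:4]=[C:7]1c1ccccc1Cl>>C[C:6]1=[C:7](c2ccccc2Cl)[CH:4]=[CH:3][C@@H:9]1[CH:2]=O`. In it C2-C9 forms and C2-C6 breaks. Around the ring, C6-C7 rises to a double bond, C3-C4 rises to a double bond, C9-C3 drops to a single bond and C4-C7 drops to a single bond. Its product has hydrogen and formyl on C9, with the aryl group still on C7.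

The second path is the shift onto the substituted carbon: `C[C@@:6]1([CH:2]=O)[CH:9]=[CH:3][CH:4]=[C:7]1c1ccccc1Cl>>C[C:6]1=[CH:9][CH:3]=[CH:4][C@:7]1(c1ccccc1Cl)[CH:2]=O`. Either enantiomer can take either path, though this second path is drawn from the mirror image of the reactant shown earlier. Here C2-C7 forms and C2-C6 breaks, while C6-C9 rises to a double bond, C4-C3 rises to a double bond, C7-C4 drops to a single bond and C3-C9 drops to a single bond. Its product has the aryl group and the formyl group on the same carbon, C7, and the methyl group on C6, now doubly bonded to C9.

From the structures alone, a forecaster would weigh what each receiving carbon brings. The forecaster reasoned that a landing on C7 would build a new quaternary carbon. It reasoned that the ortho-chlorophenyl ring on that carbon would get in the way of the forming bond. The aryl ring would have to twist out of conjugation with the diene, and the product should lose that conjugation as well. A landing on C9 should form a tertiary carbon with a hydrogen and the formyl group, and the forecaster reasoned that the aryl group would stay conjugated on its ring carbon. The forecaster expected that the shift away from the group would have the lower barrier, and it also guessed the size of the gap.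

The level is ωB97M-V/def2-TZVP//B3LYP-D3(BJ)/def2-SVP in the gas phase and the energies are given in electronic energy, unless something else is named; a barrier is counted from the reactant at its lowest located minimum. The blind forecast that the shift away from the group path would have the lower barrier holds: the barrier in electronic energy above the reactant at its lowest located minimum at ωB97M-V/def2-TZVP//B3LYP-D3(BJ)/def2-SVP in the gas phase on the shift away from the group path, 13.3 kcal/mol, is lower than that on the shift onto the substituted carbon path, 14.8 kcal/mol. On the size of the gap, the blind forecast of 3.0 kcal/mol for the gap by which the shift away from the group path would lie below the other, both barriers taken in electronic energy above the reactant at its lowest located minimum at ωB97M-V/def2-TZVP//B3LYP-D3(BJ)/def2-SVP in the gas phase, came out 1.5 kcal/mol too large, which counts as a hit. The shift away from the group path is favoured over the shift onto the substituted carbon path, of the paths computed. In the calculation, the barrier in electronic energy above the reactant at its lowest located minimum at ωB97M-V/def2-TZVP//B3LYP-D3(BJ)/def2-SVP in the gas phase of the shift away from the group path lies 1.5 kcal/mol below that of the shift onto the substituted carbon path.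

The saddle points can now be compared directly. Bond orders are Wiberg bond orders in the IAO basis and charges are IAO charges, at B3LYP-D3(BJ)/def2-SVP. The transition state is central in both paths. The two paths are about the same in the mean share of their change in bond order that the two forming and breaking bonds have made, the charge on C2, the charge on C6 and the synchronicity, all at the transition state. A contrast appears on the receiving carbon, C9 in one path and C7 in the other. The calculation assigns a charge of -0.15 e on C9 at the transition state of the shift away from the group path, beside a charge of -0.02 e on C7 at the transition state of the shift onto the substituted carbon path.

The two products come next. For these, the reaction energy in electronic energy between the separate, relaxed molecules of the two sides at ωB97M-V/def2-TZVP//B3LYP-D3(BJ)/def2-SVP in the gas phase on the shift away from the group path, -1.7 kcal/mol, is lower than that on the shift onto the substituted carbon path, 3.1 kcal/mol. For the same two transition states, the barrier in electronic energy above the reactant at its lowest located minimum at B3LYP-D3(BJ)/def2-SVP in the gas phase on the shift onto the substituted carbon path, 15.0 kcal/mol, is higher than that on the shift away from the group path, 13.3 kcal/mol.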